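`CC(C)(c1ncco1)[C:1]#[CH:3].C[S:5][OH:9]>>CC(C)(c1ncco1)/[CH:1]=[CH:3]/[S@@:5](C)=[O:9]`

`CC(C)(c1cccc(Cl)c1)[C:1]#[CH:3].C[S:5][OH:9]>>CC(C)(c1cccc(Cl)c1)/[CH:1]=[CH:3]/[S@:5](C)=[O:9]`

The two reactions drawn here belong to one class: read from left to right, each is a syn addition of a sulfenic acid to an alkyne over five centres, giving the vinyl sulfoxide.

The sulfenic acid is the same in both reactions: sulfur S5 carries a methyl group and is bonded to the hydroxyl oxygen O9, which carries H9. The alkyne unit is also shared. C3 is the terminal carbon and carries one hydrogen, while C1 is bonded to a quaternary carbon with two methyl groups. In the oxazol-2-yl member and the 3-chlorophenyl member alike, two bonds form and one breaks: C3-S5 forms, C1-H9 forms and O9-H9 breaks. O9 stays on S5 and becomes the sulfoxide oxygen. C1-C3, a triple bond in the alkyne, is drawn as a double bond in the product, as is S5-O9, a single bond in the sulfenic acid.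

The one group that is changed stands on the quaternary carbon. That carbon is next to C1, which places the group's attachment atom two bonds from C1, and the group itself gains or loses no bond. The oxazol-2-yl group is a ring of five atoms, with one oxygen and one nitrogen, attached through the carbon between those two. The 3-chlorophenyl group is a benzene ring of six carbons with chlorine meta to the point of attachment. Each product is a vinyl sulfoxide: C3 carries the methylsulfinyl group, C1 carries the former H9 and the quaternary carbon, and the sulfinyl group and the quaternary carbon stand on opposite sides of the C1-C3 double bond.

Both members' barriers are counted from the separated molecules; one set of geometries, from B3LYP-D3(BJ)/def2-SVP, serves both levels; every barrier below is an electronic energy in the gas phase; gaps of 1.0 kcal/mol or less are left uncalled.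

At B3LYP-D3(BJ)/def2-SVP the barrier is 8.0 kcal/mol for the oxazol-2-yl member and 8.5 kcal/mol for the 3-chlorophenyl member; at 0.5 kcal/mol apart the two are too close to call.

The barriers at ωB97M-V/def2-TZVP are 13.6 kcal/mol for the oxazol-2-yl member and 14.7 kcal/mol for the 3-chlorophenyl member: the oxazol-2-yl member has the lower barrier, by 1.1 kcal/mol.

Going from B3LYP-D3(BJ)/def2-SVP to ωB97M-V/def2-TZVP, the barrier of the oxazol-2-yl member moves by +5.6 kcal/mol, that of the 3-chlorophenyl member by +6.2 kcal/mol; with its sign, as the 3-chlorophenyl member's barrier less the oxazol-2-yl member's, the gap reads +0.5 kcal/mol and then +1.1 kcal/mol: a move of 0.6 kcal/mol.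

Among 212 counted pairs that 169 reactions of the class form, barriers move by 6.2 kcal/mol in the median, gaps by 0.3 kcal/mol, each taken without its sign; in eight of ten pairs the gap moves by 0.6 kcal/mol at most; of the 99 pairs whose gap is called at B3LYP-D3(BJ)/def2-SVP, the order at ωB97M-V/def2-TZVP is the same in 91, the reverse in none and too close to call in 8; this pair is one of those counted.

As for a further pair of this class, the gap at ωB97M-V/def2-TZVP is estimated as the gap at B3LYP-D3(BJ)/def2-SVP, plus or minus 0.6 kcal/mol in eight cases of ten; a barrier by itself moves by 6.2 kcal/mol in the median, at least twice as far as a gap (0.3 kcal/mol); none of these numbers says how accurate either level is.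

The gap of this pair moves by 0.6 kcal/mol, which lies within the 0.6 kcal/mol that covers eight cases of ten; the order of the two is too close to call at B3LYP-D3(BJ)/def2-SVP and called at ωB97M-V/def2-TZVP, with the oxazol-2-yl member the lower.

How often such an estimate holds was counted on some computed cases of the class; for further cases it may hold less often.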